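`CC(C)/[CH:9]=[S+:5]/[O-:2].CN(C)C(=O)[CH:8]=[CH2:1]>>CC(C)[C@H:9]1[S:5][O:2][C@H:8](C(=O)N(C)C)[CH2:1]1`

`CC(C)/[CH:9]=[S+:5]/[O-:2].c1cc([CH:8]=[CH2:1])cs1>>CC(C)[C@@H:9]1[S:5][O:2][C@@H:8](c2ccsc2)[CH2:1]1`

One class holds both reactions shown: taken from left to right as drawn, either one is a 1,3-dipolar cycloaddition of a sulfine (a thiocarbonyl oxide) to an alkene.

Both reactions start from the same sulfine: an isopropyl group stands on C9, C9 is doubly bonded to S5, and S5 is bonded to O2, with a formal positive charge on S5 and a formal negative charge on O2. The second molecule on each left-hand side is an alkene, with a methylene end, C1, doubly bonded to C8. Each right-hand side is one molecule, a neutral five-membered ring that runs through C9, S5, O2, C8 and C1 and closes back on C9. Two bonds appear on the right-hand side: C9-C1 forms and O2-C8 forms. C9-S5 drops to a single bond, and C1-C8 drops to a single bond. The one group that changes is the substituent on C8, an atom whose bonds change. In the dimethylcarbamoyl member, C8 carries a dimethylcarbamoyl group through its carbonyl carbon; in the 3-thienyl member, C8 carries a 3-thienyl group through a carbon of the thiophene ring. On the left-hand side this group stands on an alkene carbon, and on the right-hand side on the ring carbon bonded to O2.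

Structures are not part of the comparison: reactants and products are the gas-phase ones in both media; which member has the lower, that is the more negative, reaction energy is said only for differences above 1.0 kcal/mol; the reaction energies compared are electronic ones, from the single level B3LYP-D3(BJ)/def2-SVP; for both members the reaction energy is taken between the separate, relaxed molecules of the two sides, right-hand side less left-hand side.

The reaction energies in the gas phase are -47.5 kcal/mol (the dimethylcarbamoyl member) and -43.0 kcal/mol (the 3-thienyl member), so that the dimethylcarbamoyl member lies 4.5 kcal/mol lower.

Taken in a conductor-like polarizable continuum model of toluene, the reaction energy is -44.8 kcal/mol in the dimethylcarbamoyl member's case and -41.2 kcal/mol in the 3-thienyl member's, so that the dimethylcarbamoyl member lies 3.6 kcal/mol lower.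

The 3-thienyl member's reaction energy less the dimethylcarbamoyl member's equals the energy of an exchange on paper, in which the 3-thienyl member's reaction runs forwards and the dimethylcarbamoyl member's backwards.

The dimethylcarbamoyl member's reaction energy shifts by +2.7 kcal/mol between the gas phase and the conductor-like model of toluene; the 3-thienyl member's shifts by +1.8 kcal/mol; the difference was +4.5 kcal/mol and becomes +3.6 kcal/mol: a change of 0.9 kcal/mol.

Within the class (480 counted pairs from 376 reactions), one reaction energy shifts by 1.8 kcal/mol and a pair's difference by 0.3 kcal/mol (median sizes); in eight pairs out of ten the difference changes by 0.5 kcal/mol at most; a lower member can be named in the gas phase in 374 pairs: in the conductor-like model of toluene the same member is lower in 364, the other in none, and the call is too close in 10; that count includes this pair.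

In the case of one more pair from this class, take the difference as it stands in the gas phase and use that value in the conductor-like model of toluene: eight pairs out of ten stay within 0.5 kcal/mol; in 364 of the 374 ranked pairs the lower member stays the same; for a single reaction energy the median shift is 1.8 kcal/mol, two times the difference's 0.3 kcal/mol or more; the counts compare one setting with the other and give no verdict on the continuum model.

For this pair the rule is off by 0.9 kcal/mol, a miss outside the 0.5 kcal/mol that covers eight pairs in ten; the ranking is the same both times: the dimethylcarbamoyl member lies lower in the gas phase and in the conductor-like model of toluene.

How often such an estimate holds was counted on some computed cases of the class; for further cases it may hold less often.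

A basis as small as def2-SVP describes oxidised sulfur poorly. The gas-phase reaction energies are better taken from ωB97M-V/def2-TZVP, which on the same geometries gives -38.2 kcal/mol for the dimethylcarbamoyl member and -35.3 kcal/mol for the 3-thienyl member.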